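Two bonds have to be made in `CC[N+:1](=[CH2:4])[O-:6].COC(=O)OC[C:2]#[CH:3]>>CC[N:1]1[CH2:4][CH:3]=[C:2](COC(=O)OC)[O:6]1`: C4-C3 and O6-C2. What has to be given up? No drawn bond is cut outright, but C4-N1 drops to a single bond, and C3-C2, a triple bond on the left, stands as a double bond on the right. The step drawn here, read from left to right, is a 1,3-dipolar cycloaddition of a nitrone to an alkyne.

Which atom goes to which? You can read that off the structures. The methylene carbon C4 of the nitrone bonds to C3, the terminal carbon of the alkyne, and the oxygen O6 bonds to C2, the carbon that carries the side chain with the carbonate group. N1 keeps its ethyl group and stays joined to O6, so N1, C4, C3, C2 and O6 end up in one ring.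

Now for the calculation. At the saddle point the reacting atoms form a ring of five atoms. You get that saddle point, and the minima on both sides, from an optimisation at B3LYP-D3(BJ)/def2-SVP. The other two levels you will meet here, PBE0-D3(BJ)/def2-SVP and then ωB97X-D/def2-SVP, are single points on those same geometries.

So what is open? How high is the barrier for this step? What does each change of level do to that number, and in which direction? What is the reaction energy at each level?

For this step, read every energy as electronic energy at B3LYP-D3(BJ)/def2-SVP in the gas phase unless the sentence names something else, and every barrier as measured from the separated molecules. Take the shifts one level at a time. What does PBE0-D3(BJ)/def2-SVP do to the barrier? Set against B3LYP-D3(BJ)/def2-SVP, PBE0-D3(BJ)/def2-SVP//B3LYP-D3(BJ)/def2-SVP lowers the barrier, counted from the separated molecules, by 1.3 kcal/mol, both in electronic energy in the gas phase. And ωB97X-D/def2-SVP? Set against B3LYP-D3(BJ)/def2-SVP, ωB97X-D/def2-SVP//B3LYP-D3(BJ)/def2-SVP raises the barrier, counted from the separated molecules, by 2.6 kcal/mol, both in electronic energy in the gas phase.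

Now you can write down the barriers themselves, starting from the level of the geometry. Keeping the structures of the saddle point and of the minima on both sides as B3LYP-D3(BJ)/def2-SVP gave them, the barrier in electronic energy above the separated molecules in the gas phase is 4.0 kcal/mol at B3LYP-D3(BJ)/def2-SVP, 2.7 kcal/mol at PBE0-D3(BJ)/def2-SVP and 6.6 kcal/mol at ωB97X-D/def2-SVP.

What about the two ends of the arrow, nitrone and alkyne on one side and the ring on the other? The step carries a -53.1 kcal/mol reaction energy in electronic energy between the separate, relaxed molecules of the two sides at B3LYP-D3(BJ)/def2-SVP in the gas phase. Next in line stands a -60.6 kcal/mol reaction energy in electronic energy between the separate, relaxed molecules of the two sides at PBE0-D3(BJ)/def2-SVP//B3LYP-D3(BJ)/def2-SVP in the gas phase. The third level gives a -58.3 kcal/mol reaction energy in electronic energy between the separate, relaxed molecules of the two sides at ωB97X-D/def2-SVP//B3LYP-D3(BJ)/def2-SVP in the gas phase. Outside that comparison, ωB97M-V/def2-TZVP, which benchmarks usually find more accurate, gives this step a barrier of 9.6 kcal/mol and a reaction energy of -52.7 kcal/mol on the same geometries.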